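In `[N-:1]=[N+:8]=[O:9].C[Si](C)(C)[C:6](C)=[CH2:3]>>C[Si](C)(C)[C@@:6]1(C)[O:9][N:8]=[N:1][CH2:3]1`, the alkene carbon C6 carries a methyl group and a trimethylsilyl group, while the other alkene carbon, C3, is a methylene end with two hydrogens. The second molecule is a chain of three atoms, N1, N8 and O9, drawn with a formal negative charge on N1 and a formal positive charge on N8. Two bonds form, O9-C6 and N1-C3. C6-C3 drops to a single bond, and O9-N8 drops to a single bond. The product drawn on the right holds a ring of five atoms, C6, O9, N8, N1 and C3, and its formal charges are gone. The step drawn here, read from left to right, is a 1,3-dipolar cycloaddition of nitrous oxide to an alkene.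

At the saddle point the reacting atoms form a ring of five atoms. This saddle point and the minima on both sides were optimised at B3LYP-D3(BJ)/def2-SVP, and every other level named here is a single point on those structures. What does each of those levels do to the barrier of this one step? Here the level is B3LYP-D3(BJ)/def2-SVP in the gas phase, energies are told in electronic energy and a barrier is measured from the separated molecules, save where something else is named.

The first level to ask about has the same basis set as the level of the geometry. In the calculation, in electronic energy in the gas phase, the change from B3LYP-D3(BJ)/def2-SVP to B3LYP/def2-SVP//B3LYP-D3(BJ)/def2-SVP raises the barrier, counted from the separated molecules, by 6.2 kcal/mol. The next two levels share a basis set with each other, a different one from the first pair. For the former of them, in electronic energy in the gas phase, the change from B3LYP-D3(BJ)/def2-SVP to PBE0-D3(BJ)/def2-TZVP//B3LYP-D3(BJ)/def2-SVP raises the barrier, counted from the separated molecules, by 3.8 kcal/mol. For the latter, in electronic energy in the gas phase, the change from B3LYP-D3(BJ)/def2-SVP to ωB97M-V/def2-TZVP//B3LYP-D3(BJ)/def2-SVP raises the barrier, counted from the separated molecules, by 6.3 kcal/mol. The remaining level has a basis set of its own. There, in electronic energy in the gas phase, the change from B3LYP-D3(BJ)/def2-SVP to ωB97X-D/6-311+G(d,p)//B3LYP-D3(BJ)/def2-SVP raises the barrier, counted from the separated molecules, by 5.6 kcal/mol.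

Where does each barrier stand once the shifts are written out as barriers? As computed, one set of structures, the saddle point and the minima on both sides as optimised at B3LYP-D3(BJ)/def2-SVP, gives a barrier in electronic energy above the separated molecules in the gas phase of 19.9 kcal/mol at B3LYP-D3(BJ)/def2-SVP, 26.1 kcal/mol at B3LYP/def2-SVP, 23.7 kcal/mol at PBE0-D3(BJ)/def2-TZVP, 26.2 kcal/mol at ωB97M-V/def2-TZVP and 25.5 kcal/mol at ωB97X-D/6-311+G(d,p).

Now the energy of the step as a whole, from the two molecules on the left to the ring on the right, with the levels taken in the same order. The step has a reaction energy of -8.2 kcal/mol between the separate, relaxed molecules of the two sides, in electronic energy at B3LYP-D3(BJ)/def2-SVP in the gas phase. Next comes a reaction energy of -3.0 kcal/mol between the separate, relaxed molecules of the two sides, in electronic energy at B3LYP/def2-SVP//B3LYP-D3(BJ)/def2-SVP in the gas phase. The calculation then gives a reaction energy of -10.5 kcal/mol between the separate, relaxed molecules of the two sides, in electronic energy at PBE0-D3(BJ)/def2-TZVP//B3LYP-D3(BJ)/def2-SVP in the gas phase. After that stands a reaction energy of -12.1 kcal/mol between the separate, relaxed molecules of the two sides, in electronic energy at ωB97M-V/def2-TZVP//B3LYP-D3(BJ)/def2-SVP in the gas phase. The closing entry is a reaction energy of -11.0 kcal/mol between the separate, relaxed molecules of the two sides, in electronic energy at ωB97X-D/6-311+G(d,p)//B3LYP-D3(BJ)/def2-SVP in the gas phase.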